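`C(=C\c1ccc(O)c(O)c1)/C([O:2][C@@H:5]1[CH2:6][CH2:7][CH2:4][CH2:3][C@@H:8]1[O:1]C(=O)/C=C/c1cc(O)c(O)cc1)=O`

Same on both sides of this step: every bond, the stereocentres at C8 and C5, and the pair of ester arms on O1 and O2. Here is the molecule, start and end drawn alike: `C(=C\c1ccc(O)c(O)c1)/C([O:2][C@@H:5]1[CH2:6][CH2:7][CH2:4][CH2:3][C@@H:8]1[O:1]C(=O)/C=C/c1cc(O)c(O)cc1)=O`. The part that moves is the saturated ring C8-C3-C4-C7-C6-C5. C8 and C5 are bonded neighbours, and each carries an ester oxygen, O1 on C8 and O2 on C5. C3, C4, C7 and C6 are plain methylene carbons with hydrogens only. Each arm runs from its ring oxygen through a carbonyl and a carbon-carbon double bond to an aromatic ring with neighbouring hydroxyl groups. What happens here is a cyclohexane ring leaving its chair. Those aromatic ends hang well away from the moving ring. The neural network potential OrbMol v2 gave both geometries and energies. The drawing leaves plenty open. Where do O1 and O2 sit at the start? Which shape does the ring reach? How much does the puckering change along the way? What does the climb cost, and where does the second minimum lie? O1 on C8 is axial and O2 on C5 is equatorial in the starting chair. The path starts from this chair, which need not be the lower one. The two minima are a chair and a twist-boat. The ring's puckering amplitude goes from 0.56 Å in the chair to 0.59 Å at the transition state and to 0.79 Å in the twist-boat. Now for the energies. Barriers count from the starting form, in gas-phase electronic energy, if nothing else is said. The climb out of the chair has a barrier of 10.7 kcal/mol in electronic energy. The path was traced from a single initial conformer. Alongside it stands 10.8 kcal/mol as the free energy of activation at 298 K (low modes treated after Grimme). The second minimum sits 5.2 kcal/mol above the first in electronic energy. The twist-boat then has 5.5 kcal/mol in electronic energy for the reverse step. In free energy at 298 K, the end minus the start is 5.2 kcal/mol. The potential imitates ωB97M-V/def2-TZVPD. Note for myself: the ester arms stay attached at C8 and C5 throughout. The step stops short of the inverted chair, which was left out.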